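Begin at the reactant end of the path, before any bond has started to change. The reaction as drawn is `c1ccc(O[C@@H:1]2[N:6]=[CH:3][CH2:7]2)cc1>>c1ccc(O/[CH:1]=[N:6]/[CH:3]=[CH2:7])cc1`. The step drawn here, read from left to right, is a four-electron ring opening of a 1-azetine.

What is the molecule at this end? It is `[CH:3]1=[N:6][C@@H:1](Oc2ccccc2)[CH2:7]1`, a four-membered ring of three carbon atoms and one nitrogen atom. Going round the ring, C1 is joined to N6 by a single bond, N6 to C3 by the ring's one double bond, C3 to C7 by a single bond, and C7 back to C1 by a single bond.

What sits on these atoms? C1 carries a phenoxy group, bound through its oxygen, and one hydrogen, and it is the one stereocentre drawn. C3 carries one hydrogen. C7 is a methylene, with two hydrogens. N6 carries nothing beyond its two ring neighbours. The phenyl ring stands on the oxygen and bears no further group. So one end of the C7-C1 bond holds the phenoxy group, and the other end holds hydrogens alone.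

Which bonds change? C7-C1 breaks, and with that the ring opens. No new bond forms between atoms that were apart. The other three changes lie along the chain that remains: N6-C1 rises to a double bond, C3-N6 drops to a single bond, and C7-C3 rises to a double bond. The double bond drawn between N6 and C3 is thus replaced by two double bonds, one from N6 to C1 and one from C3 to C7.

What stands at the product end? It is `[CH2:7]=[CH:3]/[N:6]=[CH:1]/Oc1ccccc1`, an open chain running C1, N6, C3, C7. The phenoxy group is still on C1, beside its one hydrogen, and that carbon now has a double bond to N6. C3 keeps its hydrogen. C7 keeps its two hydrogens and has become the methylene end of the chain.

Does anything else move? No hydrogen passes between atoms, and the bond from C1 to the oxygen of the phenoxy group stands as a single bond at both ends of the path. One molecule goes to one molecule, with the same atoms at both ends.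

Counted from the minimum at the reactant end of the path, the energies are electronic, at B3LYP-D3(BJ)/def2-SVP in the gas phase; how far a bond has come is measured by the share made of its change in Wiberg bond order from end to end of the path. 22.6 kcal/mol up to the saddle point, -15.6 kcal/mol from end to end of the path. At the saddle point C7-C1 measures 2.06 Å (bond order 0.54).

47%: so far the breaking bond has come at the saddle point; over 284 steps of the class, computed alike, the median is 46%, and the middle eight tenths run from 44% to 50%: this step lies inside that span. Cut in two at their median reaction energy, -6.2 kcal/mol, these steps part so: the more downhill half has its saddle points at a median of 45%, the other half at 47%: in this class the bonds have come less far at the saddle points of the more downhill steps; this step is of the more downhill half. Three classes computed alike, in the order of their median reaction energies, each with that median and with the median of how far the bonds have come at its saddle points: 258 steps of the kind a 1,3-dipolar cycloaddition of an azomethine ylide to an alkene: -43.0 kcal/mol, 27%; 195 steps of the kind a rearrangement of an isocyanide to a nitrile: -19.3 kcal/mol, 61%; this step's own class, 284 steps: -6.2 kcal/mol, 46%. In this step's class the bonds have come within 4 points of the class's median in eight of ten or more of the steps: so much to allow for on a next step of the class; less far the more downhill that next step is.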